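`FC(F)(F)c1cccc(S[C:9]([O:8][CH2:1][CH:7]=[CH2:5])=[S:4])c1`

Six atoms to keep in view, in ring order: S4, C9, O8, C1, C7, C5. The reaction as drawn: `FC(F)(F)c1cccc(S[C:9]([O:8][CH2:1][CH:7]=[CH2:5])=[S:4])c1>>FC(F)(F)c1cccc(S[C:9](=[O:8])[S:4][CH2:5][CH:7]=[CH2:1])c1`. In the reactant, C9 carries S4 by a double bond and O8 by a single bond. O8 holds a three-carbon chain through C1, C7 is the middle carbon of that chain, and C5 is its terminal methylene. Only the gap between S4 and C5 is open, and closing it completes the ring. The sulfur on the arene and the trifluoromethyl group stay outside the ring, and no bond to them changes as drawn.

Now compare the two sides. S4-C5 forms and O8-C1 breaks. C9-O8 rises to a double bond, and S4-C9 drops to a single bond. In the chain, C1-C7 rises to a double bond, and C7-C5 drops to a single bond. The chain now hangs from sulfur through C5, and C1 is the new terminal methylene. At the saddle point, the six atoms form a chair. As drawn, from left to right, this step is a concerted [3,3] rearrangement of an O-allylic thiono compound to the S-allylic thiolo compound.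

Questions for this step: how high is the barrier, where does the count start, and how much does the number move when the energy method changes on the same geometries?

Convention for these notes: barriers are counted from the reactant at its lowest located minimum; unless something else is named they are given in electronic energy, in the gas phase, at ωB97M-V/def2-TZVP//B3LYP-D3(BJ)/def2-SVP. On that footing, the saddle point stands at a 29.3 kcal/mol barrier in electronic energy above the reactant at its lowest located minimum at ωB97M-V/def2-TZVP//B3LYP-D3(BJ)/def2-SVP in the gas phase.

Next, the zero. The minimum at the reactant end of the path is a starting point of its own. Counted from there, the same saddle point has a 23.3 kcal/mol barrier in electronic energy above the minimum at the reactant end of the path at ωB97M-V/def2-TZVP//B3LYP-D3(BJ)/def2-SVP in the gas phase.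

Next, the method, back on the lowest reactant minimum as zero. Side by side, the barrier in electronic energy above the reactant at its lowest located minimum in the gas phase, always with the saddle point and the minima on both sides as optimised at B3LYP-D3(BJ)/def2-SVP, comes to 25.3 kcal/mol at B3LYP-D3(BJ)/def2-SVP, 24.0 kcal/mol at B3LYP-D3(BJ)/6-31G(d), 30.9 kcal/mol at M06-2X/6-31G(d), 31.9 kcal/mol at ωB97X-D/def2-SVP and 29.3 kcal/mol at ωB97M-V/def2-TZVP.

Each shift below is taken against the method that produced the geometries. For a change of basis, going from B3LYP-D3(BJ)/def2-SVP to B3LYP-D3(BJ)/6-31G(d)//B3LYP-D3(BJ)/def2-SVP, in electronic energy in the gas phase, lowers the barrier, counted from the reactant at its lowest located minimum, by 1.3 kcal/mol. Turning to another functional, going from B3LYP-D3(BJ)/def2-SVP to M06-2X/6-31G(d)//B3LYP-D3(BJ)/def2-SVP, in electronic energy in the gas phase, raises the barrier, counted from the reactant at its lowest located minimum, by 5.6 kcal/mol. One more entry for these notes: going from B3LYP-D3(BJ)/def2-SVP to ωB97X-D/def2-SVP//B3LYP-D3(BJ)/def2-SVP, in electronic energy in the gas phase, raises the barrier, counted from the reactant at its lowest located minimum, by 6.6 kcal/mol.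

Last question: where does the step end up in energy? The path shows a reaction energy of -13.7 kcal/mol in electronic energy between the minima at the two ends of the path at ωB97M-V/def2-TZVP//B3LYP-D3(BJ)/def2-SVP in the gas phase. The step has a reaction energy of -13.5 kcal/mol in electronic energy between the minima at the two ends of the path at B3LYP-D3(BJ)/def2-SVP in the gas phase.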